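The bonds to be made and broken are read from the two sides of `c1cc(C2CCCC2)[c:4]([N:2]=[N+:6]=[N-:9])[n:3]c1>>c1cc(C2CCCC2)[c:4]2[n:2][n:6][n:9][n:3]2c1`. The step drawn here, read from left to right, is an azide-tetrazole ring closure. One bond is new on the product side, N3-N9, and no bond of the reactant is gone from the product. The reactant, `[N-:9]=[N+:6]=[N:2][c:4]1[n:3]cccc1C1CCCC1`, is a pyridine ring that carries an azido group and a cyclopentyl group on adjacent ring carbons. The azido group is a chain of three nitrogen atoms, N2, N6 and N9, attached through N2 to C4, the ring carbon next to the ring nitrogen N3. As drawn, N6 bears a formal positive charge and N9 a formal negative charge. The cyclopentyl group stands on the ring carbon on the far side of C4 from N3. The product, `c1cc(C2CCCC2)[c:4]2[n:2][n:6][n:9][n:3]2c1`, has no formal charges and consists of two fused rings, one of six atoms and one of five. The five-membered ring is made up of one carbon atom and four nitrogen atoms, and it shares one carbon-nitrogen bond with the six-membered ring. N3-N9 closes this ring by joining the end of the chain to the ring nitrogen. C4-N2, a single bond in the reactant, gains double-bond character in the product. The class is one in which one molecule becomes another; both reaction energies are differences between the reactant and the product, each at its lowest located minimum, product side less reactant side; everything here is at B3LYP-D3(BJ)/def2-SVP in the gas phase, the geometries and harmonic frequencies too. This step's reaction energy: -1.6 kcal/mol in electronic energy, -0.5 kcal/mol with zero-point energy; the correction is +1.1 kcal/mol. Zero-point energy is what vibrations hold even at absolute zero; the number of molecules stays the same, so no free motion is traded for vibration: the correction comes from vibrations that have grown stiffer or softer. Over all 14,077 computed steps in which one molecule becomes another, whatever their class, none larger than 26 non-hydrogen atoms, the corrections have their median at 0.0 kcal/mol; -0.9 kcal/mol to +1.8 kcal/mol holds four in five; for any such step of a class not counted here the electronic reaction energy stands as the estimate; margin 1.8 kcal/mol. For the 401 steps counted in this class alone the correction has a median of +1.0 kcal/mol and spans +0.9 kcal/mol to +1.7 kcal/mol in four cases of five; the step told here stands inside that range. Knowing the class sharpens the estimate: add 1.0 kcal/mol to the electronic reaction energy of a further step to reach the one with zero-point energy, margin 0.7 kcal/mol, that range's farthest reach from its median; both margins are on the correction between the two kinds of energy, neither on the level's own error. Worked on this step, the rule by the count of molecules keeps -1.6 kcal/mol; computed: -0.5 kcal/mol; 1.1 kcal/mol apart, inside the count's margin of 1.8 kcal/mol. By the class's median, -1.6 kcal/mol plus 1.0 kcal/mol, the estimate for this step is -0.6 kcal/mol: a gap of 0.1 kcal/mol to the computed -0.5 kcal/mol, inside the class's margin of 0.7 kcal/mol; of the two the class's rule lands nearer.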